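At the reactant end of the path, before any bond has started to change, the two molecules have the structures on the left of the reaction as drawn: `C[N-:1][N+:3]#[C:8]C(F)(F)F.CO/[CH:6]=[CH:9]/C>>CO[C@@H:6]1[C:8](C(F)(F)F)=[N:3][N:1](C)[C@H:9]1C`. The step drawn here, read from left to right, is a 1,3-dipolar cycloaddition of a nitrile imine to an alkene.

The nitrile imine is `C[N-:1][N+:3]#[C:8]C(F)(F)F`, and its three reacting atoms run in a chain from N1 through N3 to C8. N1 carries a methyl group and a formal negative charge. N3 carries a formal positive charge and is joined to C8 by a triple bond as drawn. C8 bears the trifluoromethyl group, so each end of the chain has a substituent, a methyl group on nitrogen at one end and a trifluoromethyl group on carbon at the other. The alkene is `CO/[CH:6]=[CH:9]/C`, with a double bond between C6 and C9. C6 bears a methoxy group, attached through its oxygen, and one hydrogen. C9 bears a methyl group and one hydrogen. The methoxy and methyl groups stand on opposite sides of the double bond as drawn.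

Two bonds form in this step. The new bond C8-C6 joins the carbon that bears the trifluoromethyl group to the carbon that bears the methoxy group. The new bond N1-C9 joins the methylated nitrogen to the carbon that bears the methyl group. Neither molecule loses a bond outright. C8-N3 drops to a double bond and C6-C9 drops to a single bond. At the saddle point the reacting atoms form a ring of five atoms: C8, C6, C9, N1 and N3.

The product is `CO[C@@H:6]1[C:8](C(F)(F)F)=[N:3][N:1](C)[C@H:9]1C`. It is a neutral five-membered ring as drawn, with no formal charge left on either nitrogen. Around the ring, N1 keeps its methyl group and is joined to N3 and C9, while N3 is doubly bonded to C8. C8 keeps the trifluoromethyl group, C6 keeps the methoxy group and C9 keeps the methyl group. C6 and C9 are now stereocentres, each with one hydrogen, and they are bonded to each other in the ring.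

At B3LYP-D3(BJ)/def2-SVP in the gas phase: electronic energies, counted from the complex of the two partners; a bond's progress is the share made of its change in Wiberg bond order between the path's two ends. 9.6 kcal/mol up to the saddle point, -60.2 kcal/mol from end to end of the path. The saddle point has C8-C6 at 2.41 Å (bond order 0.23) and N1-C9 at 2.34 Å (bond order 0.23). 23%: so far, on the mean, the two forming bonds have come at the saddle point; over 273 steps of the class, computed alike, the median is 23%, and the middle eight tenths run from 19% to 26%: this step lies inside that span. Of these steps the half with a reaction energy of -56.0 kcal/mol or under has its saddle points at a median of 22%, the other half at 25%: in this class the bonds have come less far at the saddle points of the more downhill steps; this step is of the more downhill half. Beside two other classes computed alike, from the most downhill on, each with its median reaction energy and the median of how far the bonds have come at its saddle points: this step's class, 273 steps: -56.0 kcal/mol, 23%; a transfer of two hydrogens from formic acid to a carbonyl group, drawn as one step, 66 steps: -17.7 kcal/mol, 42%; a 1,5-electrocyclisation of a vinyldiazo compound to a 3H-pyrazole, 58 steps: -2.4 kcal/mol, 41%. A next step of this step's class has 4 points to allow for around the class's median: eight of ten or more of its steps keep within that; less far the more downhill that next step is. At the more reliable ωB97M-V/def2-TZVP the median reaction energy for the 1,5-electrocyclisation of a vinyldiazo compound to a 3H-pyrazole would be about -9 kcal/mol in place of -2.4 kcal/mol.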